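Read the drawing: `C[C:2]#[N+:7][S-:8].C1C[C:9](=[O:5])C1>>C[C:2]1=[N:7][S:8][O:5][C:9]12CCC2`. A methyl group sits on C2, at one end of the chain C2, N7, S8. N7 carries a formal positive charge and S8, at the other end, a formal negative charge. C9 is the carbonyl carbon of a four-membered ring, flanked by two ring methylene groups, and O5 is its oxygen. Two bonds form, C2-C9 and S8-O5. C9-O5 drops to a single bond, and C2-N7, drawn triple on the left, is drawn double on the right. The product has a new five-membered ring that shares one carbon with the four-membered ring.

The step drawn here, read from left to right, is a 1,3-dipolar cycloaddition of a nitrile sulfide to a carbonyl group. This way round is computed here as a rival to the other one; whether partners of these two kinds take it in an experiment is not said here.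

How high is the saddle point of this step, and what does "the barrier" mean when one saddle point can be quoted as several numbers? Energies are given in electronic energy at ωB97M-V/def2-TZVP//B3LYP-D3(BJ)/def2-SVP in the gas phase, unless something else is named, and a barrier is counted from the separated molecules. The calculation places the saddle point at a barrier in electronic energy above the separated molecules at ωB97M-V/def2-TZVP//B3LYP-D3(BJ)/def2-SVP in the gas phase that comes to 22.9 kcal/mol.

What does zero-point energy do to that number? The same saddle point stands at a barrier in electronic energy with zero-point energy above the separated molecules at ωB97M-V/def2-TZVP//B3LYP-D3(BJ)/def2-SVP in the gas phase that comes to 24.7 kcal/mol. Enthalpy comes next, with a barrier in enthalpy above the separated molecules at ωB97M-V/def2-TZVP//B3LYP-D3(BJ)/def2-SVP in the gas phase that comes to 23.6 kcal/mol. For free energy, the calculation arrives at a barrier in free energy (harmonic, 1 atm) above the separated molecules at ωB97M-V/def2-TZVP//B3LYP-D3(BJ)/def2-SVP in the gas phase that comes to 37.3 kcal/mol. The treatment of the low modes leads to a barrier in free energy (low modes after Grimme, 1 atm) above the separated molecules at ωB97M-V/def2-TZVP//B3LYP-D3(BJ)/def2-SVP in the gas phase that comes to 37.0 kcal/mol.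

Which reference stands behind a free energy? The standard state of a free energy for dissolved molecules is the reference concentration at which each species is counted, a molar concentration in place of a gas pressure. With that reference, the step has a barrier in free energy (harmonic, 1 M) above the separated molecules at ωB97M-V/def2-TZVP//B3LYP-D3(BJ)/def2-SVP in the gas phase that comes to 35.4 kcal/mol. The low-mode treatment then leads to a barrier in free energy (low modes after Grimme, 1 M) above the separated molecules at ωB97M-V/def2-TZVP//B3LYP-D3(BJ)/def2-SVP in the gas phase that comes to 35.1 kcal/mol.

From where is the count taken? The figures so far begin at the separated molecules. The two partners also form a complex, and that is a zero of its own. Counted from it, the step has a barrier in electronic energy above the complex of the two partners at ωB97M-V/def2-TZVP//B3LYP-D3(BJ)/def2-SVP in the gas phase that comes to 27.0 kcal/mol. The free-energy counterpart is a barrier in free energy (harmonic, 1 atm) above the complex of the two partners at ωB97M-V/def2-TZVP//B3LYP-D3(BJ)/def2-SVP in the gas phase that comes to 33.0 kcal/mol. Its low-mode version is a barrier in free energy (low modes after Grimme, 1 atm) above the complex of the two partners at ωB97M-V/def2-TZVP//B3LYP-D3(BJ)/def2-SVP in the gas phase that comes to 30.8 kcal/mol.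

Where does the step lead? The path ends with a reaction energy in electronic energy between the minima at the two ends of the path at ωB97M-V/def2-TZVP//B3LYP-D3(BJ)/def2-SVP in the gas phase that comes to -18.3 kcal/mol. The calculation also reaches a reaction energy in electronic energy between the minima at the two ends of the path at B3LYP-D3(BJ)/def2-SVP in the gas phase that comes to -7.0 kcal/mol.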